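Look first at what the drawing gives you: `F[C:4]([CH2:1][C@H:5](c1ccccc1)[CH:2]=[CH2:6])=[CH2:3]>>F[C:4](=[CH2:1])[CH2:3][CH2:6]/[CH:2]=[CH:5]\c1ccccc1`. C5 carries a phenyl group and C4 carries a fluorine. As drawn, from left to right, this step is a Cope rearrangement. Which bonds change? C5-C1 breaks and C6-C3 forms. C2-C5 rises to a double bond and C1-C4 rises to a double bond. C6-C2 drops to a single bond and C4-C3 drops to a single bond. The reacting atoms form a ring of six atoms, and at the transition state that ring is a boat.

What would you estimate from this alone? The forecaster reasoned that the phenyl group would delocalize partial radical character at C5 and lower the barrier. It expected only a slight effect from the fluorine on C4. The forecaster thought that eclipsing in the boat would raise the barrier. For the energy of the whole step, the forecaster expected the new C2-C5 double bond to gain from conjugation with the phenyl ring. It thought that the cis geometry of that bond would trim the gain a little. The forecaster concluded that the step would run downhill.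

Now one convention: what follows is electronic energy at ωB97M-V/def2-TZVP on geometries from B3LYP-D3(BJ)/def2-SVP in the gas phase, with each barrier counted from the reactant at its lowest located minimum, wherever nothing else is named. How high is the saddle point? The calculation gives a barrier of 46.7 kcal/mol at ωB97M-V/def2-TZVP//B3LYP-D3(BJ)/def2-SVP in the gas phase, in electronic energy, above the reactant at its lowest located minimum. The blind forecast of 36.0 kcal/mol for the barrier in electronic energy above the reactant at its lowest located minimum at ωB97M-V/def2-TZVP//B3LYP-D3(BJ)/def2-SVP in the gas phase came out 10.7 kcal/mol too low.

But which barrier do you quote? Start with zero-point energy, which brings you to a barrier of 45.3 kcal/mol at ωB97M-V/def2-TZVP//B3LYP-D3(BJ)/def2-SVP in the gas phase, in electronic energy with zero-point energy, above the reactant at its lowest located minimum. Enthalpy comes next, with a barrier of 44.9 kcal/mol at ωB97M-V/def2-TZVP//B3LYP-D3(BJ)/def2-SVP in the gas phase, in enthalpy, above the reactant at its lowest located minimum. The free energy of activation is the gap in free energy between the transition state and the reactant. In the harmonic treatment you have a barrier of 46.3 kcal/mol at ωB97M-V/def2-TZVP//B3LYP-D3(BJ)/def2-SVP in the gas phase, in free energy (harmonic, 1 atm), above the reactant at its lowest located minimum. Treat the low modes after Grimme and you have a barrier of 45.9 kcal/mol at ωB97M-V/def2-TZVP//B3LYP-D3(BJ)/def2-SVP in the gas phase, in free energy (low modes after Grimme, 1 atm), above the reactant at its lowest located minimum. Then comes the standard state, and the harmonic treatment gives a barrier of 46.3 kcal/mol at ωB97M-V/def2-TZVP//B3LYP-D3(BJ)/def2-SVP in the gas phase, in free energy (harmonic, 1 M), above the reactant at its lowest located minimum. The Grimme treatment gives a barrier of 45.9 kcal/mol at ωB97M-V/def2-TZVP//B3LYP-D3(BJ)/def2-SVP in the gas phase, in free energy (low modes after Grimme, 1 M), above the reactant at its lowest located minimum.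

From where do you count? The path starts at a minimum of its own, at the reactant end. Counted from there, the calculation has a barrier of 45.4 kcal/mol at ωB97M-V/def2-TZVP//B3LYP-D3(BJ)/def2-SVP in the gas phase, in electronic energy, above the minimum at the reactant end of the path.

Where does the step lead? The path has a reaction energy of -1.3 kcal/mol at ωB97M-V/def2-TZVP//B3LYP-D3(BJ)/def2-SVP in the gas phase, in electronic energy, between the minima at the two ends of the path. It also has a reaction energy of -2.9 kcal/mol at B3LYP-D3(BJ)/def2-SVP in the gas phase, in electronic energy, between the minima at the two ends of the path. The calculation adds a reaction energy of -1.1 kcal/mol at ωB97M-V/def2-TZVP//B3LYP-D3(BJ)/def2-SVP in the gas phase, in electronic energy, between the reactant and the product, each at its lowest located minimum. The blind forecast of -7.0 kcal/mol for the reaction energy in electronic energy between the reactant and the product, each at its lowest located minimum at ωB97M-V/def2-TZVP//B3LYP-D3(BJ)/def2-SVP in the gas phase came out 5.9 kcal/mol too low.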